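`COC[N+:4]([BH-:6](C)C)=[C:2](C)C`

What happens along the path when H6 moves from B6 to C2 in this adduct?

Let's begin with the drawing: `COC[N+:4]([BH-:6](C)C)=[C:2](C)C>>COC[N:4]([B:6](C)C)[CH:2](C)C`. On the left, B6 carries two methyl groups and H6, and it bears a formal negative charge. Its neighbour N4 bears a formal positive charge and holds three groups: B6, a methoxymethyl group, and C2 through a double bond. C2 carries two methyl groups and has no hydrogen of its own. Read along the bonds on the left and you meet H6, B6, N4 and C2 in a chain of four atoms. On the right, the former H6 stands on C2, which now has four single bonds: to N4, to its two methyl groups and to the former H6. B6 has three neighbours there, N4 and its two methyl groups, and neither B6 nor N4 carries a formal charge. So, reading across the arrow, H6-C2 is the new bond and B6-H6 breaks, while C2-N4 drops to a single bond. The methoxymethyl group on N4 and the methyl groups on C2 and B6 stand the same on both sides of the arrow.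

The step drawn here, read from left to right, is a hydride shift from boron to carbon in the Lewis adduct of a borane and an imine. The step starts from the Lewis adduct of the borane and the imine, and the B-N bond stays; this calculation treats that adduct alone, in the gas phase.

Before we walk the path, two conventions. Unless something else is named, an energy here is an electronic energy at B3LYP-D3(BJ)/def2-SVP in the gas phase, and a barrier is counted from the minimum at the reactant end of the path. Bond orders are Wiberg bond orders in the IAO basis.

Now walk along it with me, from the reactant end towards the product end. In the calculation, the path has a single stage.

Where on the path does the transition state lie? The transition state comes at 22% of the stretch of the path in which the bonds change. Put your eye on H6-C2 and B6-H6: 22% into the stretch of the path in which the bonds change, the electronic energy at B3LYP-D3(BJ)/def2-SVP in the gas phase stands at 23.9 kcal/mol above the minimum at the reactant end of the path; H6-C2 is 1.91 Å long (bond order 0.12), B6-H6 is 1.27 Å long (0.76).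

How far have these two bonds changed at the transition state? The two forming and breaking bonds have made 16% of their change in bond order at the transition state, on average: by that measure (under 40% early, over 60% late) it is early; where it lies on the way, in per cent of the stretch, is another measure.

And how high is the barrier? The calculation gives a 23.9 kcal/mol barrier in electronic energy above the minimum at the reactant end of the path at B3LYP-D3(BJ)/def2-SVP in the gas phase. Right beside it stands a 23.8 kcal/mol barrier in electronic energy above the minimum at the reactant end of the path at ωB97M-V/def2-TZVP//B3LYP-D3(BJ)/def2-SVP in the gas phase.

Now look again at H6-C2 and B6-H6: 76% into the stretch of the path in which the bonds change, the electronic energy at B3LYP-D3(BJ)/def2-SVP in the gas phase stands at 0.3 kcal/mol above the minimum at the reactant end of the path; H6-C2 is 1.13 Å long (bond order 0.82), B6-H6 is 1.82 Å long (0.09).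

At 76% of that stretch the path is not yet at its end: the energy there lies 32.0 kcal/mol above the minimum at the product end of the path. The whole step comes out with a reaction energy of -31.7 kcal/mol in electronic energy between the minima at the two ends of the path at B3LYP-D3(BJ)/def2-SVP in the gas phase.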